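`C/[N+:7]([CH2-:6])=[CH:1]/C.Cl[C:2]#[CH:9]>>C[N:7]1[CH2:6][C:2](Cl)=[CH:9][C@H:1]1C`

`C/[N+:7]([CH2-:6])=[CH:1]/C.C1CC1[C:2]#[CH:9]>>C[N:7]1[CH2:6][C:2](C2CC2)=[CH:9][C@H:1]1C`

The two reactions shown share their class: either one, taken from left to right as drawn, is a 1,3-dipolar cycloaddition of an azomethine ylide to an alkyne.

Both reactions share one left-hand partner, the azomethine ylide `C/[N+:7]([CH2-:6])=[CH:1]/C`: N7 carries a methyl group, a formal positive charge and a double bond to C1; C1 carries a methyl group; and C6 is a methylene end with a formal negative charge. The other left-hand partner is a terminal alkyne with a triple bond between C2 and C9 and a hydrogen on C9: `Cl[C:2]#[CH:9]` in the chloro member and `C1CC1[C:2]#[CH:9]` in the cyclopropyl member. Each right-hand side is a single neutral molecule, `C[N:7]1[CH2:6][C:2](Cl)=[CH:9][C@H:1]1C` in the chloro member and `C[N:7]1[CH2:6][C:2](C2CC2)=[CH:9][C@H:1]1C` in the cyclopropyl member, with a five-membered ring of N7, C6, C2, C9 and C1. The right-hand side has two bonds that the left-hand side lacks, C1-C9 and C6-C2. C1-N7 drops to a single bond, and the triple bond C9-C2 is replaced by a double bond. The one changed group stands on C2: a chlorine atom in the chloro member, and a cyclopropyl group, bonded through one ring carbon, in the cyclopropyl member. C2 is itself an atom whose bonds change. The group sits on that atom on each side: on the alkyne carbon on the left, and on the right on the ring carbon bonded to C6 and double-bonded to C9.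

Only the medium changes; the reaction energies stay electronic and at B3LYP-D3(BJ)/def2-SVP; in the solvent model no structure is relaxed again: reactants and products stand as optimised in the gas phase; both reaction energies are defined alike: the difference between the separate, relaxed molecules of the two sides, with the left-hand side subtracted; two reaction energies within 1.0 kcal/mol of each other are too close to call; otherwise the more negative one is named as the lower.

Taken in the gas phase, the reaction energy is -91.4 kcal/mol in the chloro member's case and -83.0 kcal/mol in the cyclopropyl member's; the two differ by 8.4 kcal/mol, with the chloro member the lower.

In a conductor-like polarizable continuum model of toluene, -90.1 kcal/mol is computed as the reaction energy of the chloro member, -81.0 kcal/mol as that of the cyclopropyl member; the chloro member's reaction energy is the lower of the two, by 9.1 kcal/mol.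

Run the cyclopropyl member's reaction forwards and the chloro member's backwards, on paper: the energy of that exchange is the cyclopropyl member's reaction energy less the chloro member's.

As the medium changes, the chloro member's reaction energy shifts by +1.3 kcal/mol, the cyclopropyl member's by +2.0 kcal/mol; the difference reads +8.4 kcal/mol in the gas phase and +9.1 kcal/mol in the conductor-like model of toluene and so changes by 0.7 kcal/mol.

In this class, where 545 pairs of 374 reactions are counted, 0.4 kcal/mol is the median size of a difference's change, 2.3 kcal/mol that of a reaction energy's shift; in eight pairs out of ten the change is 0.8 kcal/mol or less; of 468 pairs with a lower member in the gas phase, that member is still the lower in the conductor-like model of toluene in 462, the other one in none, and the call is too close in 6; that count includes this pair.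

For a pair of the class that was not counted, the difference in the gas phase serves as the estimate in the conductor-like model of toluene, to within 0.8 kcal/mol eight times out of ten; the ranking is kept in 462 of 468 ranked pairs; the 0.4 kcal/mol of a difference compares with 2.3 kcal/mol for a reaction energy on its own: at least double; whether the continuum model is right in itself, these counts do not say.

For this pair the rule is off by 0.7 kcal/mol, a miss within the 0.8 kcal/mol that covers eight pairs in ten; and the chloro member keeps the lower reaction energy from the gas phase to the conductor-like model of toluene.

How often such an estimate holds was counted on some computed cases of the class; for further cases it may hold less often.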